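The bonds to watch in `S=C(NCc1ccc(cc1)C(C)(C)C)NCc1cc(OC)c(OC[CH:4]=[CH2:8])[c:7]c1Cl>>[CH2:8]1[c:7]2c(c(cc(c2Cl)CNC(=S)NCc2ccc(C(C)(C)C)cc2)OC)OC[CH:4]1` are C8-C7 and C8-C4. C8-C7 forms. C8-C4 drops to a single bond. The reaction is a six-membered ring closure by an aryl radical on an allyl group.

Take the left side atom by atom. C7 is the ring carbon with neither hydrogen nor substituent, and it carries the unpaired electron. On one side of it stands the carbon bearing the chlorine atom, on the other the carbon bearing the oxygen of the allyl group. That oxygen is joined to a methylene group, the methylene group to C4, and C4 to the terminal carbon C8. So the chain from C7 to C8 runs through the neighbouring ring carbon, the oxygen, the methylene group and C4. On the right, C8 is bonded to C7, and C4 carries the unpaired electron. The methoxy group and the side chain, with its thiourea unit and tert-butyl group, sit on other ring carbons, at no reacting atom.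

The drawn double bond comes out with C8-C4 measuring 1.32 Å at the reactant end of the path. What I want to know is this: how far apart are C8 and C7 in the transition structure, and how much has C8-C4 stretched there? The computation finds a C8-C7 length of 2.31 Å at the transition state, alongside C8-C4 measuring 1.34 Å at the saddle. The finished ring shows C8-C7 of length 1.51 Å at the path's product end, alongside C8-C4 measuring 1.48 Å in the path's last minimum.

How high is the climb to that saddle point? Now for the energy: gas-phase electronic energy is meant, measured from the path's first minimum. Energies and structures are those of OrbMol v2, which is a neural network potential. The climb comes out as a 6.1 kcal/mol barrier. And where does the step finish? The calculation yields a reaction energy of -40.5 kcal/mol, between the two end minima. The barrier belongs to one starting conformer. The potential imitates ωB97M-V/def2-TZVPD.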